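At the reactant end of the path stand two partners, and the step as drawn reads `C=C/[CH:8]=[N+:4](\C)[CH2-:3].C[C:2]#[C:9]CC#N>>C=C[C@H:8]1[N:4](C)[CH2:3][C:9](CC#N)=[C:2]1C`. As drawn, from left to right, this step is a 1,3-dipolar cycloaddition of an azomethine ylide to an alkyne. In `C=C/[CH:8]=[N+:4](\C)[CH2-:3]`, N4 carries a formal positive charge and a methyl group. It is double-bonded to C8, which bears one hydrogen and a vinyl group, and singly bonded to C3, a methylene end with a formal negative charge. In `C[C:2]#[C:9]CC#N`, a triple bond joins C2, which carries a methyl group, to C9, which carries a cyanomethyl group.

Two bonds form as drawn: C8-C2 and C3-C9. The drawn product `C=C[C@H:8]1[N:4](C)[CH2:3][C:9](CC#N)=[C:2]1C` therefore holds a ring of five atoms, running N4, C3, C9, C2, C8 and back to N4. In that ring C8-N4 drops to a single bond, and C2-C9, drawn triple in the alkyne, is drawn double. N4 and C3 carry no formal charge any more, and C8 is a stereocentre bearing the vinyl group. C2 keeps its methyl group and C9 its cyanomethyl group, and the vinyl double bond and the cyano group are drawn alike on both sides.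

Following these atoms along the path takes energies and bond orders, so their meaning comes next. The setting, unless another is named: electronic energy, B3LYP-D3(BJ)/def2-SVP, the gas phase; a barrier is measured from the complex of the two partners. Charges are IAO charges and bond orders are Wiberg bond orders in the IAO basis. The pairs to watch are C8 with C2 and C3 with C9. 1% into the stretch of the path in which the bonds change, the electronic energy at B3LYP-D3(BJ)/def2-SVP in the gas phase stands at 3.6 kcal/mol above the complex of the two partners; C8-C2 is 2.87 Å long (bond order 0.05), C3-C9 is 2.73 Å long (0.07).

Where does the transition state lie? The transition state lies at 26% of the stretch of the path in which the bonds change. How far have the bond changes come there? Judged by how far the bond changes have come at the transition state, 20% on average (under 40% early, over 60% late), the transition state is early; the per cent of the stretch says where it lies on the way, which is another measure. How high is the barrier? The calculation gives a barrier in electronic energy above the complex of the two partners at B3LYP-D3(BJ)/def2-SVP in the gas phase that comes to 6.4 kcal/mol. Beside it stands a barrier in electronic energy above the complex of the two partners at ωB97M-V/def2-TZVP//B3LYP-D3(BJ)/def2-SVP in the gas phase that comes to 7.1 kcal/mol. Along the path the bonds change in one stage.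

Then the same four atoms, C8, C2, C3 and C9, are the ones to look at. 74% into the stretch of the path in which the bonds change, the electronic energy at B3LYP-D3(BJ)/def2-SVP in the gas phase stands at 26.3 kcal/mol below the complex of the two partners; C8-C2 is 2.04 Å long (bond order 0.68), C3-C9 is 1.63 Å long (0.90). The path goes on beyond the point at 74% of that stretch: the energy there is still 40.8 kcal/mol above the minimum at the product end of the path. The step has a reaction energy of -67.1 kcal/mol in electronic energy between the minima at the two ends of the path at B3LYP-D3(BJ)/def2-SVP in the gas phase.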